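The reacting atoms of this case can be placed from the drawing alone. In `Clc1cc[n:8]cc1`, N8 is the ring nitrogen, and a chlorine sits on the ring carbon para to it. In `CC(C)[C:7](=[O:1])[O:6][OH:3]`, C7 bears an isopropyl group and is doubly bonded to O1. C7 is also singly bonded to O6, O6 to O3, and O3 to H3. The reaction as drawn is `Clc1cc[n:8]cc1.CC(C)[C:7](=[O:1])[O:6][OH:3]>>Clc1cc[n+:8]([O-:3])cc1.CC(C)[C:7]([OH:1])=[O:6]`. The step drawn here, read from left to right, is an oxidation of a pyridine at nitrogen to its N-oxide by a peracid. On the way N8-O3 and H3-O1 form, O3-H3 and O3-O6 break, O6-C7 rises to a double bond and C7-O1 drops to a single bond.

The forecaster reasoned that the lone pair of N8 would attack O3 and that the fragment on O6 would leave. The forecaster argued that the chlorine would weaken N8 as a nucleophile and that the isopropyl group would strengthen O3-O6; both should push the barrier upward. The forecaster reasoned that the weak O3-O6 would stretch while N8-O3 was still long, and it concluded that O3-O6 would change before N8-O3. H3 was expected to stay on O3 at the transition state. The forecaster reasoned that O1 would pull H3 away only after the oxygen had been handed over. The forecaster inferred that the path would run in two stages through a single transition state. The forecaster concluded that the transition state would be central.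

Unless the sentence names something else, read every energy as electronic energy at B3LYP-D3(BJ)/def2-SVP in the gas phase and every barrier as measured from the complex of the two partners. By bond order is meant the Wiberg bond order in the IAO basis, by charge the IAO charge.

Where does the transition state lie? The transition state comes at 48% of the stretch of the path in which the bonds change. Turn to N8-O3 and O3-O6, with the two bonds to H3 beside them: 49% into the stretch of the path in which the bonds change, the electronic energy at B3LYP-D3(BJ)/def2-SVP in the gas phase stands at 26.9 kcal/mol above the complex of the two partners; N8-O3 is 1.78 Å long (bond order 0.52), H3-O1 is 1.57 Å long (0.19), O3-H3 is 1.02 Å long (0.68), O3-O6 is 1.92 Å long (0.42).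

How high is the climb? The calculation arrives at a 32.6 kcal/mol barrier above the complex of the two partners, in electronic energy at ωB97M-V/def2-TZVP//B3LYP-D3(BJ)/def2-SVP in the gas phase. The path's own figure is a 26.9 kcal/mol barrier above the complex of the two partners, in electronic energy at B3LYP-D3(BJ)/def2-SVP in the gas phase. The blind forecast of 17.0 kcal/mol for the barrier in electronic energy above the complex of the two partners at B3LYP-D3(BJ)/def2-SVP in the gas phase came out 9.9 kcal/mol too low. As to the position of the saddle, the blind forecast that the transition state would be central does not hold: early or late is judged here by the bond orders: on average the four forming and breaking bonds have come 31% of their way at the transition state (early under 40%, late over 60%), which makes it early; the place on the way, in per cent of the stretch, is a second measure.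

Do the bonds change together or one after the other? Along the path O3-H3 lags behind O3-O6. On the sequence of O3-O6 and N8-O3, the blind forecast that O3-O6 would change before N8-O3 along the path has the numbers leaning its way: the bond orders near the transition state put O3-O6 ahead, though the lead is not wide enough on every measure for a firm call. The forecast that the path would run in two stages does not hold: along the path the bonds change in one stage.

The atoms to look at next are H3, O1 and O3: 99% into the stretch of the path in which the bonds change, the electronic energy at B3LYP-D3(BJ)/def2-SVP in the gas phase stands at 3.2 kcal/mol below the complex of the two partners; N8-O3 is 1.38 Å long (bond order 1.13), H3-O1 is 1.04 Å long (0.65), O3-H3 is 1.51 Å long (0.20), O3-O6 is 2.29 Å long (0.02). The point at 99% of that stretch is not the path's end: its energy stands 23.9 kcal/mol above the minimum at the product end of the path. The calculation finds a reaction energy of -27.1 kcal/mol between the minima at the two ends of the path, in electronic energy at B3LYP-D3(BJ)/def2-SVP in the gas phase.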